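In `C[C:9](C#N)=[N+:8]=[N-:6]`, the diazo carbon C9 carries a methyl group and a cyano group and is bonded to N8, which is bonded in turn to N6; N8 bears a formal positive charge and N6 a formal negative charge. In the alkyne `[CH:7]#[C:4]Cl`, C4 carries chlorine and C7 carries hydrogen. The labelled reaction is `C[C:9](C#N)=[N+:8]=[N-:6].Cl[C:4]#[CH:7]>>C[C@:9]1(C#N)[N:8]=[N:6][CH:7]=[C:4]1Cl`. The step drawn here, read from left to right, is a 1,3-dipolar cycloaddition of a diazo compound to an alkyne. The product `C[C@:9]1(C#N)[N:8]=[N:6][CH:7]=[C:4]1Cl` is a ring of five atoms with no formal charges: C9, N8, N6, C7 and C4. C9-C4 forms, joining the diazo carbon to the chlorine-bearing alkyne carbon, and N6-C7 forms, joining the terminal nitrogen to the hydrogen-bearing one. No bond is drawn as broken. C9-N8 drops to a single bond. C4 and C7, triple-bonded in the alkyne, share a double bond in the ring. C9 is drawn as a stereocentre, with the methyl group, the cyano group, N8 and C4 as its substituents. Electronic energies in the gas phase are used throughout; reaction energies are differences between the separate, relaxed molecules of the two sides; the geometries come from B3LYP-D3(BJ)/def2-SVP and stay the same at both levels. This step's reaction energy is -52.4 kcal/mol at B3LYP-D3(BJ)/def2-SVP and -56.3 kcal/mol at ωB97M-V/def2-TZVP: a shift of -3.9 kcal/mol. Within the class, over 479 counted steps, the median shift is -2.4 kcal/mol and eight of ten fall between -4.2 kcal/mol and -0.6 kcal/mol; among those counted, this step lies inside that span. For a further step in this class, the estimate of the reaction energy at ωB97M-V/def2-TZVP is the value at B3LYP-D3(BJ)/def2-SVP less 2.4 kcal/mol, usually to within 1.8 kcal/mol, as far as that span reaches from the median; it is the shift's spread that the margin measures: how near either level comes to the true value is another matter. This step by the rule: -52.4 kcal/mol less 2.4 kcal/mol comes to -54.8 kcal/mol; the value computed at ωB97M-V/def2-TZVP is -56.3 kcal/mol; the difference, 1.5 kcal/mol, is inside the margin.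

How often such an estimate holds was counted on some computed cases of the class; for further cases it may hold less often.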